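`CC[C@@]1(C)C[C@:9]2(C)[N:7]=[CH:2][C@H:6]1[N:8]=[N:4]2`

The methyl group on C9 and the hydrogen on C6 are the substituents that sit directly on the two bridgehead carbons of `CC[C@@]1(C)C[C@:9]2(C)[N:7]=[CH:2][C@H:6]1[N:8]=[N:4]2`. C2 carries a hydrogen as well, and N7, N4 and N8 carry no substituent. Next to C9 stands a methylene carbon. Next to C6 stands a quaternary carbon that bears a methyl group and an ethyl group, and these two ring carbons are bonded to each other.

The molecule is bicyclic. Its two bridgeheads are linked by three bridges of two atoms each, and any two of the bridges close a ring of six atoms, so three six-membered rings can be traced in the drawing. One bridge is the azo unit, with N4 on C9 and N8 on C6. A second is the imine unit, with N7 on C9 and C2 on C6. The third is the carbon pair just described.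

The reaction `CC[C@@]1(C)C[C@:9]2(C)[N:7]=[CH:2][C@H:6]1[N:8]=[N:4]2>>CC[C@@]1(C)C[C:9](C)=[N:7][CH:2]=[CH:6]1.[N:8]#[N:4]` removes the azo bridge. C9-N4 breaks and N8-C6 breaks. N4-N8 rises to a triple bond, and the two nitrogen atoms leave as dinitrogen, `N#N`. In the remaining ring, C9-N7 rises to a double bond, C6-C2 rises to a double bond, and C2-N7 drops to a single bond. The drawing gives the two ends of this step and is silent on the path between them.

The organic product, `CC[C@]1(C)[CH:6]=[CH:2][N:7]=[C:9](C)C1`, is a dihydropyridine with one six-membered ring. Its methyl group stays on C9, now an imine carbon, and the hydrogens stay on C6 and C2, now the two carbons of an alkene. The methylene carbon lies between C9 and the quaternary carbon, which keeps its methyl and ethyl groups and its bond to C6.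

40 reactions that we have computed ourselves make up a card of this reaction's class: each, as drawn, a retro-Diels-Alder loss of dinitrogen from the bicyclic adduct of an azine and an alkene, each with a path that joins its two ends; all of them start from the adduct of a 1,2,4-triazine and a 1,1-disubstituted alkene. A barrier counts from the minimum at the reactant end of the path; all energies are electronic, at ωB97M-V/def2-TZVP//B3LYP-D3(BJ)/def2-SVP in the gas phase. The card's median barrier is 10.2 kcal/mol, and eight of ten of its barriers lie between 9.3 kcal/mol and 11.2 kcal/mol. With each member left out in turn, the median of the others misses its barrier by 0.7 kcal/mol on the mean and comes within two kcal/mol for 100% of them. For this reaction the estimate, the median of the other members, is 10.2 kcal/mol. Its calculated barrier is 11.2 kcal/mol. Against the card's middle eight tenths this barrier lies at the span's upper edge. The estimate came out 1.0 kcal/mol too low, a miss about as large as the card's mean error of 0.7 kcal/mol. At the saddle point, C9-N4 measures 1.80 Å to 1.87 Å in eight of ten of the card's reactions, 1.82 Å by the card's estimate and 1.83 Å in the calculation; N8-C6 measures 1.77 Å to 1.84 Å in eight of ten of the card's reactions, 1.82 Å by the card's estimate and 1.84 Å in the calculation. By how far its bonds have changed, this is an early transition state.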